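Take the bonds first, in the copper step we talked about: `[CuH:4]<-1(<-[CH2:1]=[CH:3]1CS(c1oc(nn1)-c1cc(c(OC)c(OC)c1)OC)(=O)=O)<-[C]1N(c2c(C)cc(C)cc2C)C=CN1c1c(C)cc(C)cc1C>>[Cu:4]([CH2:1][CH2:3]CS(=O)(=O)c1oc(-c2cc(c(c(OC)c2)OC)OC)nn1)<-[C]1N(c2c(C)cc(cc2C)C)C=CN1c1c(cc(C)cc1C)C`. In the drawing C3-H4 forms, and Cu4-H4 and Cu4-C3 break. What happens here is an insertion of an alkene into a copper-hydrogen bond that leaves copper on the end carbon. Now read the starting complex the way we read any new compound at the bench. At the start Cu4 carries a dimesityl imidazolylidene carbene. The same copper also carries the hydride H4 and holds the alkene C1-C3 side-on. C1 is the terminal methylene of that alkene. C3 carries one hydrogen and a methylene arm leading to a sulfonyl group, and the sulfonyl group ends in a five-membered aromatic ring with two nitrogens and one oxygen, which in turn bears a trimethoxyphenyl group. In the final complex, Cu4 is bonded to C1 and to the carbene, C1-C3 is a saturated link, the former H4 sits on C3, and the sulfonyl arm and its rings stay as they were. A neural network potential named OrbMol v2 yielded both geometries and energies; the potential was trained to reproduce ωB97M-V/def2-TZVPD, and geometries and energies carry a correction from a small network, which learned at that level from related steps but from none that leave copper on the end carbon.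

Some questions stay open on paper. Which carbon takes the copper, and did the calculation decide that? The direction of addition was set by the drawing and not chosen by the calculation, and the direction that puts Cu4 on C3 is not told here. Does the hydride attack some other group of the molecule before the alkene? Whether the hydride would take another group of the molecule first was not examined. Which spin state do the three points share? The complex was treated as a singlet at all three points.

Then the shape along the path, starting at the metal. Cu4-H4 is 1.58 Å in the reactant form and 1.64 Å at the saddle, and Cu4-C3 runs from 2.03 Å in the reactant form to 2.06 Å in the transition structure. Next comes the alkene. C3-C1 is 1.38 Å in the reactant form and 1.44 Å at the saddle. Then the travelling hydrogen. C3-H4 is 1.55 Å in the transition structure. Bond lengths at the end are left out, as too few were checked.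

Now the numbers to carry away. Values are gas-phase electronic energy, counted from the starting form. The step takes a 16.8 kcal/mol barrier. The barrier rests on a single initial conformer. Counted from the start, the final form is 18.9 kcal/mol lower, and the product form faces 35.7 kcal/mol for the reverse step. Zero-point energy is left out of the electronic energies, and a hydrogen moves in this step. The remaining steps of the cycle were not computed.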